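Take this step and read it with me: `CCO[C@@H:9]1[CH:6]=[C:1](C)[O:5]1>>CCO/[CH:9]=[CH:6]\[C:1](C)=[O:5]`. Which bonds have to change? O5-C9 breaks. O5-C1 rises to a double bond, C6-C9 rises to a double bond, and C1-C6 drops to a single bond. Count the atoms in the ring of the reactant: there are four, and the product is an open chain. The ethoxy group stands on C9 and the methyl group on C1, and you find both of them again in the product.

As drawn, from left to right, this step is a four-electron ring opening of a 2H-oxete.

So what do you mean when you say "the barrier" of this step? One saddle point can carry several numbers, all of them correct. How high is it under the convention you pick? What happens to it under other methods on the same structures? What happens when a continuum surrounds the molecule? And where does the step lead?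

Let us fix the convention. Unless something else is named, an energy here is an electronic energy at ωB97M-V/def2-TZVP on geometries from B3LYP-D3(BJ)/def2-SVP in the gas phase, and a barrier is counted from the reactant at its lowest located minimum. Your opening number for this saddle point is then a barrier of 21.0 kcal/mol in electronic energy above the reactant at its lowest located minimum at ωB97M-V/def2-TZVP//B3LYP-D3(BJ)/def2-SVP in the gas phase.

Now leave every atom where it stands and change the method alone. What happens to the number? Keeping the structures of the saddle point and of the minima on both sides as B3LYP-D3(BJ)/def2-SVP gave them, the barrier in electronic energy above the reactant at its lowest located minimum in the gas phase is 17.3 kcal/mol at B3LYP-D3(BJ)/def2-SVP, 23.9 kcal/mol at M06-2X/def2-TZVP, 20.3 kcal/mol at ωB97X-D/6-311+G(d,p) and 21.0 kcal/mol at ωB97M-V/def2-TZVP.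

How does each of these stand against the method that made the geometries? Take them one at a time. Set against B3LYP-D3(BJ)/def2-SVP, M06-2X/def2-TZVP//B3LYP-D3(BJ)/def2-SVP raises the barrier, counted from the reactant at its lowest located minimum, by 6.6 kcal/mol, both in electronic energy in the gas phase. Now the next one: set against B3LYP-D3(BJ)/def2-SVP, ωB97X-D/6-311+G(d,p)//B3LYP-D3(BJ)/def2-SVP raises the barrier, counted from the reactant at its lowest located minimum, by 3.0 kcal/mol, both in electronic energy in the gas phase.

Last comes the medium. What does a continuum do to the barrier? You have four cases to go through, two for each solvent.

Start here: going from the gas phase to a conductor-like polarizable continuum model of acetonitrile at B3LYP-D3(BJ)/def2-SVP, in electronic energy, lowers the barrier, counted from the reactant at its lowest located minimum, by 2.2 kcal/mol. Keep the solvent and change the model: going from the gas phase to the SMD (solvation model based on density) continuum model of acetonitrile at B3LYP-D3(BJ)/def2-SVP, in electronic energy, lowers the barrier, counted from the reactant at its lowest located minimum, by 1.7 kcal/mol.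

Now change the solvent: going from the gas phase to a conductor-like polarizable continuum model of toluene at B3LYP-D3(BJ)/def2-SVP, in electronic energy, lowers the barrier, counted from the reactant at its lowest located minimum, by 1.2 kcal/mol. And once more the other model: going from the gas phase to the SMD (solvation model based on density) continuum model of toluene at B3LYP-D3(BJ)/def2-SVP, in electronic energy, moves the barrier, counted from the reactant at its lowest located minimum, by 0.7 kcal/mol, which counts as about the same.

Where, then, does the step lead?

The step shows a reaction energy of -25.2 kcal/mol in electronic energy between the minima at the two ends of the path at B3LYP-D3(BJ)/def2-SVP in the gas phase.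

The step has a reaction energy of -19.1 kcal/mol in electronic energy between the minima at the two ends of the path at ωB97M-V/def2-TZVP//B3LYP-D3(BJ)/def2-SVP in the gas phase.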